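`C[C:1](CC#N)([CH3:6])[N+:4](=[O:8])[O-:9]`

Let us stand at the board and begin with carbon C1. It carries the nitro group through N4, a cyanomethyl arm and two methyl groups, and one of those methyl groups is C6, with a hydrogen on it that we call H6. The nitrogen N4 has O8 and O9 on it, and O9 bears the formal negative charge. In the drawing, H6, C6, C1, N4 and O9 make a chain of five atoms.

Here is the step as drawn: `C[C:1](CC#N)([CH3:6])[N+:4](=[O:8])[O-:9]>>C[C:1](CC#N)=[CH2:6].[N:4](=[O:8])[OH:9]`. The step drawn here, read from left to right, is a five-centre loss of nitrous acid from a nitroalkane.

Reading across the arrow, the bond H6-O9 forms, while H6-C6 and C1-N4 break. The bond C6-C1 rises to a double bond. The two products are `C=C(C)CC#N` and `O=NO`.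

How high is the saddle point that connects these two ends? And when we say "the barrier", which kind of energy do we mean, and counted from where?

Here the level is ωB97M-V/def2-TZVP//B3LYP-D3(BJ)/def2-SVP in the gas phase, energies are told in electronic energy and a barrier is measured from the reactant at its lowest located minimum, save where something else is named. On those terms, the step faces a barrier of 47.2 kcal/mol at ωB97M-V/def2-TZVP//B3LYP-D3(BJ)/def2-SVP in the gas phase, in electronic energy, above the reactant at its lowest located minimum.

Now we walk through the kinds of energy, starting from that bare electronic number. What happens once zero-point energy comes in? The step then has a barrier of 42.4 kcal/mol at ωB97M-V/def2-TZVP//B3LYP-D3(BJ)/def2-SVP in the gas phase, in electronic energy with zero-point energy, above the reactant at its lowest located minimum. Seen as a shift, going from electronic energy to electronic energy with zero-point energy at B3LYP-D3(BJ)/def2-SVP in the gas phase lowers the barrier, counted from the reactant at its lowest located minimum, by 4.8 kcal/mol. And enthalpy? Here the step has a barrier of 42.5 kcal/mol at ωB97M-V/def2-TZVP//B3LYP-D3(BJ)/def2-SVP in the gas phase, in enthalpy, above the reactant at its lowest located minimum. The next kind is free energy, and the harmonic treatment gives a barrier of 42.1 kcal/mol at ωB97M-V/def2-TZVP//B3LYP-D3(BJ)/def2-SVP in the gas phase, in free energy (harmonic, 1 atm), above the reactant at its lowest located minimum.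

Now the soft vibrations. The treatment of low modes after Grimme places the entropy of each vibration between that of a harmonic oscillator and that of a free rotor, the softer the vibration the closer to the rotor, while zero-point energy and enthalpy stay harmonic. Treated that way, the step has a barrier of 42.0 kcal/mol at ωB97M-V/def2-TZVP//B3LYP-D3(BJ)/def2-SVP in the gas phase, in free energy (low modes after Grimme, 1 atm), above the reactant at its lowest located minimum.

Last among the kinds comes the standard state. With the other standard state, the harmonic treatment gives a barrier of 42.1 kcal/mol at ωB97M-V/def2-TZVP//B3LYP-D3(BJ)/def2-SVP in the gas phase, in free energy (harmonic, 1 M), above the reactant at its lowest located minimum. The treatment of low modes gives a barrier of 42.0 kcal/mol at ωB97M-V/def2-TZVP//B3LYP-D3(BJ)/def2-SVP in the gas phase, in free energy (low modes after Grimme, 1 M), above the reactant at its lowest located minimum.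

One question stays open: from where do we count? Every number so far starts at the reactant at its lowest located minimum. The path itself has a minimum of its own at its reactant end, and we can start there, back in electronic energy. That zero gives a barrier of 46.9 kcal/mol at ωB97M-V/def2-TZVP//B3LYP-D3(BJ)/def2-SVP in the gas phase, in electronic energy, above the minimum at the reactant end of the path.

Where does the step lead? It carries a reaction energy of 16.9 kcal/mol at ωB97M-V/def2-TZVP//B3LYP-D3(BJ)/def2-SVP in the gas phase, in electronic energy, between the minima at the two ends of the path. It also carries a reaction energy of 20.5 kcal/mol at B3LYP-D3(BJ)/def2-SVP in the gas phase, in electronic energy, between the minima at the two ends of the path.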